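How high is the barrier of the step `Fc1ccc([N:9]=[N+:6]=[N-:2])cc1.FC(F)(F)C[C:5]#[CH:3]>>Fc1ccc(-[n:9]2[n:6][n:2][c:5](CC(F)(F)F)[cH:3]2)cc1`, and how far does that number differ from one level of theory to another?

Two bonds have to be made, N9-C3 and N2-C5. No bond is drawn as breaking: N6-N2 and C3-C5 both stay in place as ring bonds. The product has a five-membered ring of N9, N6, N2, C5 and C3. N9 carries the fluorophenyl ring, C5 carries the methylene group bearing the trifluoromethyl group, and C3 is the terminal alkyne carbon. As drawn, from left to right, this step is a 1,3-dipolar cycloaddition of an azide to an alkyne.

The saddle point and the minima on both sides were optimised at B3LYP-D3(BJ)/def2-SVP in gas phase, and every other level is a single point on those geometries. Two things are open. What does going from the geometry's own level to each other level do to the barrier? And what barrier stands at each level? Unless something else is named, an energy here is an electronic energy at B3LYP-D3(BJ)/def2-SVP in the gas phase and a barrier is counted from the separated molecules.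

Take the basis set alone: in electronic energy in the gas phase, the change from B3LYP-D3(BJ)/def2-SVP to B3LYP-D3(BJ)/def2-TZVP//B3LYP-D3(BJ)/def2-SVP raises the barrier, counted from the separated molecules, by 3.2 kcal/mol. Next comes another functional on the same basis set: in electronic energy in the gas phase, the change from B3LYP-D3(BJ)/def2-SVP to PBE0-D3(BJ)/def2-SVP//B3LYP-D3(BJ)/def2-SVP moves the barrier, counted from the separated molecules, by 0.1 kcal/mol: the two values count as about the same. The remaining two levels differ from the geometry's own in both functional and basis set. For the first of them, in electronic energy in the gas phase, the change from B3LYP-D3(BJ)/def2-SVP to M06-2X/6-311+G(d,p)//B3LYP-D3(BJ)/def2-SVP raises the barrier, counted from the separated molecules, by 5.5 kcal/mol. For the second, in electronic energy in the gas phase, the change from B3LYP-D3(BJ)/def2-SVP to ωB97X-D/6-311+G(d,p)//B3LYP-D3(BJ)/def2-SVP raises the barrier, counted from the separated molecules, by 5.2 kcal/mol.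

Now the barriers themselves, in the same order. The starting point is a 13.6 kcal/mol barrier at B3LYP-D3(BJ)/def2-SVP in the gas phase, in electronic energy, above the separated molecules. With the basis set alone changed, the saddle point stands at a 16.8 kcal/mol barrier at B3LYP-D3(BJ)/def2-TZVP//B3LYP-D3(BJ)/def2-SVP in the gas phase, in electronic energy, above the separated molecules. The calculation then has a 13.5 kcal/mol barrier at PBE0-D3(BJ)/def2-SVP//B3LYP-D3(BJ)/def2-SVP in the gas phase, in electronic energy, above the separated molecules. Third in the sequence stands a 19.1 kcal/mol barrier at M06-2X/6-311+G(d,p)//B3LYP-D3(BJ)/def2-SVP in the gas phase, in electronic energy, above the separated molecules. The sequence closes with an 18.8 kcal/mol barrier at ωB97X-D/6-311+G(d,p)//B3LYP-D3(BJ)/def2-SVP in the gas phase, in electronic energy, above the separated molecules.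

The whole step, from the azide and the alkyne to the ring, remains to be read at the same levels. The geometry's own level has a reaction energy of -73.7 kcal/mol at B3LYP-D3(BJ)/def2-SVP in the gas phase, in electronic energy, between the separate, relaxed molecules of the two sides. With the basis set alone changed, the step has a reaction energy of -65.8 kcal/mol at B3LYP-D3(BJ)/def2-TZVP//B3LYP-D3(BJ)/def2-SVP in the gas phase, in electronic energy, between the separate, relaxed molecules of the two sides. Then stands a reaction energy of -82.7 kcal/mol at PBE0-D3(BJ)/def2-SVP//B3LYP-D3(BJ)/def2-SVP in the gas phase, in electronic energy, between the separate, relaxed molecules of the two sides. After it comes a reaction energy of -73.1 kcal/mol at M06-2X/6-311+G(d,p)//B3LYP-D3(BJ)/def2-SVP in the gas phase, in electronic energy, between the separate, relaxed molecules of the two sides. The closing entry is a reaction energy of -74.9 kcal/mol at ωB97X-D/6-311+G(d,p)//B3LYP-D3(BJ)/def2-SVP in the gas phase, in electronic energy, between the separate, relaxed molecules of the two sides.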